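`FC(F)[C:1]([O:5][CH2:3][CH:9]=[CH2:2])=[S:8]>>FC(F)[C:1](=[O:5])[S:8][CH2:2][CH:9]=[CH2:3]`

`CC(C)[C:1]([O:5][CH2:3][CH:9]=[CH2:2])=[S:8]>>CC(C)[C:1](=[O:5])[S:8][CH2:2][CH:9]=[CH2:3]`

The two reactions drawn here belong to one class: read from left to right, each is a [3,3] rearrangement of an O-allylic thiono compound to the S-allylic thiolo compound, drawn as one step.

The single change between the two structures lies on C1: the difluoromethyl member carries a difluoromethyl group there, the isopropyl member an isopropyl group. In each reactant, C1 is also bonded to the sulfur S8 by a double bond and to the oxygen O5 by a single bond. O5 bears an allyl chain of C3, C9 and C2, with C3 bonded to O5 and a double bond between C9 and C2. In both members, S8-C2 forms and O5-C3 breaks. C1-O5 rises to a double bond, S8-C1 drops to a single bond, C3-C9 rises to a double bond, and C9-C2 drops to a single bond. The reacting atoms form a ring of six atoms, and C1 is one of them. The varied group stands on C1, outside this ring. C1 neither gains nor loses a neighbour, while each of its ring neighbours, O5 and S8, is an atom at which a bond breaks or forms. Each product is a thiolo compound: C1 bears the varied group, a double bond to O5 and a single bond to S8, and S8 bears the allyl chain through C2, with the chain's double bond between C3 and C9.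

Gaps of 1.0 kcal/mol or less are left uncalled; the numbers compared are electronic energies at B3LYP-D3(BJ)/def2-SVP; both media are asked on one set of geometries, optimised in the gas phase; the two barriers have one kind of zero: the reactant at its lowest located minimum. The difluoromethyl member's barrier stands at 25.9 kcal/mol and the isopropyl member's at 30.1 kcal/mol in the gas phase; between the two lies a gap of 4.2 kcal/mol, the difluoromethyl member being the lower. In a conductor-like polarizable continuum model of toluene one finds a barrier of 24.7 kcal/mol for the difluoromethyl member and of 29.0 kcal/mol for the isopropyl member; between the two lies a gap of 4.3 kcal/mol, the difluoromethyl member being the lower. With the change of medium the difluoromethyl member's barrier moves by -1.2 kcal/mol and the isopropyl member's by -1.1 kcal/mol; the gap between the two, counted as the isopropyl member's barrier less the difluoromethyl member's, changes from +4.2 kcal/mol to +4.3 kcal/mol, by 0.1 kcal/mol. Across 143 counted pairs of 121 reactions in this class, a barrier's move has a median size of 0.9 kcal/mol, a gap's move one of 0.3 kcal/mol, and eight of ten gaps move by no more than 0.7 kcal/mol; where the gap is called in the gas phase, in 79 pairs, the order holds in the conductor-like model of toluene in 72, turns in none and is too close to call in 7; this pair is among those counted. When a further pair of the class is taken up, take the gap in the gas phase as the estimate of the gap in the conductor-like model of toluene, usually to within 0.7 kcal/mol; the barriers themselves move at least twice as far: 0.9 kcal/mol in the median against 0.3 kcal/mol; these numbers leave aside how near the continuum model comes to the truth. Here the gap moves by 0.1 kcal/mol and so lies within the 0.7 kcal/mol that eight of ten keep; the order of the two holds, with the difluoromethyl member the lower in the gas phase as in the conductor-like model of toluene.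

How often such an estimate holds was counted on some computed cases of the class; for further cases it may hold less often.

Each member's transition state is a chair; the boat paths are not compared here.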